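Start with the drawn starting material: a four-membered ring ketone with one double bond in the ring, a furan ring on one of the alkene carbons, and a single fluorine on the ring carbon that also carries a hydrogen. With labels on it, the molecule is `O=[C:2]1[CH:5]=[C:3](c2ccoc2)[C@@H:4]1F`. The carbonyl carbon is C2. Its ring neighbours are C5, which bears a hydrogen, and C4, which bears a hydrogen and the fluorine. C3 stands between C5 and C4, carries the furan ring and is double-bonded to C5. So the carbon with the fluorine is bonded directly to the carbonyl carbon, and that is the bond that goes.

The ring opens: C2-C4 breaks, C3-C4 rises to a double bond, C2-C5 gains double-bond character and C5-C3 drops to a single bond. The whole step is `O=[C:2]1[CH:5]=[C:3](c2ccoc2)[C@@H:4]1F>>O=[C:2]=[CH:5]/[C:3](c1ccoc1)=[CH:4]\F`, and its product is a ketene. The list of bonds is the same on both paths. The fork lies at the new C3-C4 double bond. On the E-alkene path the product is `O=[C:2]=[CH:5]/[C:3](=[CH:4]\F)c1ccoc1`, with the fluorine on the same side of that double bond as C5. On the Z-alkene path it is `O=[C:2]=[CH:5]/[C:3](=[CH:4]/F)c1ccoc1`, with the fluorine across from C5.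

The forecaster pictured C4 turning as the ring opened. It reasoned that the fluorine on the E-alkene path would have to turn inward, toward the breaking bond and the forming ketene. It reasoned that the fluorine on the Z-alkene path would turn outward, away from the ring. The forecaster thought that filled lone pairs pushed into the electron density of the breaking bond would repel it and push up the barrier. The forecaster expected that the lone pairs of an outward fluorine would mix with the empty part of the reacting array and help the path along. It reasoned that the furan ring would not tell the paths apart, since C3 would stay put. It expected that the Z-alkene path would have the lower barrier, and it guessed a figure for the gap between the two.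

Unless something else is named, an energy here is an electronic energy at ωB97M-V/def2-TZVP on geometries from B3LYP-D3(BJ)/def2-SVP in the gas phase, and a barrier is counted from the reactant at its lowest located minimum. As to the order of the two barriers, the blind forecast that the Z-alkene path would have the lower barrier holds: the barrier in electronic energy above the reactant at its lowest located minimum at ωB97M-V/def2-TZVP//B3LYP-D3(BJ)/def2-SVP in the gas phase on the E-alkene path, 38.0 kcal/mol, is higher than that on the Z-alkene path, 26.2 kcal/mol. The blind forecast of 9.0 kcal/mol for the gap by which the Z-alkene path would lie below the other, both barriers taken in electronic energy above the reactant at its lowest located minimum at ωB97M-V/def2-TZVP//B3LYP-D3(BJ)/def2-SVP in the gas phase, came out 2.8 kcal/mol too small.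

Set the two barriers side by side and the barrier in electronic energy above the reactant at its lowest located minimum at ωB97M-V/def2-TZVP//B3LYP-D3(BJ)/def2-SVP in the gas phase of the Z-alkene path lies 11.8 kcal/mol below that of the E-alkene path. The Z-alkene path is favoured over the E-alkene path, of the paths computed.

What does the saddle point look like on each path? The bond to watch is C2-C4, the one that breaks. By bond order is meant the Wiberg bond order in the IAO basis, at B3LYP-D3(BJ)/def2-SVP. The transition state is central in both paths. The two paths are about the same in the C2-C4 distance and the share of its change in bond order that C2-C4 has made, all at the transition state.

The ketene products come next. The reaction energy in electronic energy between the separate, relaxed molecules of the two sides at ωB97M-V/def2-TZVP//B3LYP-D3(BJ)/def2-SVP in the gas phase on the E-alkene path, 0.9 kcal/mol, is lower than that on the Z-alkene path, 2.8 kcal/mol.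

One last comparison puts the barriers side by side on the method behind the geometries. The barrier in electronic energy above the reactant at its lowest located minimum at B3LYP-D3(BJ)/def2-SVP in the gas phase on the Z-alkene path, 22.3 kcal/mol, is lower than that on the E-alkene path, 34.7 kcal/mol.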